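`CC[N-:2]/[N+:9](C)=[N:8]/C.COC(=O)[CH:4]=[CH2:3]>>CC[N:2]1[N:9](C)[N:8](C)[CH2:3][C@@H:4]1C(=O)OC`

`C/[N:8]=[N+:9](\C)[N-:2]C.COC(=O)[CH:4]=[CH2:3]>>COC(=O)[C@@H:4]1[N:2](C)[N:9](C)[N:8](C)[CH2:3]1`

The two reactions shown share their class: either one, taken from left to right as drawn, is a 1,3-dipolar cycloaddition of an azimine to an alkene.

In the ethyl member and the methyl member alike, the left-hand side consists of two molecules. One is an azimine, a chain of the three nitrogen atoms N2, N9 and N8, with a methyl group on N8 and another on N9. The other is an alkene with its double bond between C3 and C4: C3 is a methylene end, and C4 bears the methoxycarbonyl group. The azimine is drawn with a double bond between N8 and N9, a positive formal charge on N9 and a negative formal charge on N2. The right-hand side of each reaction is a single molecule, a five-membered ring of N2, N9, N8, C3 and C4, drawn without formal charges. This ring has two bonds that the left-hand side lacks: N8-C3 and N2-C4. N8-N9 drops to a single bond, and C3-C4 drops to a single bond; the drawing shows no connection between two atoms as gone. The one changed group stands on N2, an ethyl group in the ethyl member and a methyl group in the methyl member. On the left-hand side it sits on the negatively charged end of the azimine; on the right-hand side it sits on the ring atom joined to C4, directly on an atom of the new bond N2-C4.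

Right-hand side less left-hand side, taken between the separate, relaxed molecules of the two sides: that is either member's reaction energy; neither kind of energy has structures of its own: structures and harmonic frequencies are those of B3LYP-D3(BJ)/def2-SVP; reaction energies are ranked with their signs, the more negative being the lower, and not ranked at 1.0 kcal/mol or less apart; only the kind of energy changes; level and medium stay B3LYP-D3(BJ)/def2-SVP and the gas phase; in the free energies the temperature is 298.15 K and each molecule is an ideal gas at 1 atm; both reactions join two molecules into one; the entropy lost with the free motion of two molecules enters only the free energy, with a plus sign. In electronic energy the ethyl member shows a reaction energy of -29.6 kcal/mol, the methyl member one of -31.5 kcal/mol: the methyl member is lower in reaction energy by 1.9 kcal/mol. Taken in free energy, the reaction energy is -11.4 kcal/mol in the ethyl member's case and -14.3 kcal/mol in the methyl member's: the methyl member is lower in reaction energy by 2.9 kcal/mol. Run the methyl member's reaction forwards and the ethyl member's backwards, on paper: the energy of that exchange is the methyl member's reaction energy less the ethyl member's. The step from electronic energy to free energy changes the reaction energy of the ethyl member by +18.2 kcal/mol and that of the methyl member by +17.2 kcal/mol; that takes the difference from -1.9 kcal/mol to -2.9 kcal/mol: a change of 1.0 kcal/mol. In this class, where 289 pairs of 214 reactions are counted, the median sizes are 19.2 kcal/mol for the shift of a reaction energy and 0.6 kcal/mol for the change of a difference; in eight pairs out of ten the change stays at 1.0 kcal/mol or less; a lower member is named in electronic energy in 224 pairs; in free energy that member stays lower in 208, gives way in none, and the call is too close in 16; that count includes this pair. For a pair of the class that was not counted, the difference in free energy can be put equal to the one in electronic energy, a rule that is off by 1.0 kcal/mol or less eight times out of ten; the lower member stays the lower in 208 of 224 pairs that can be ranked; one reaction energy alone shifts by 19.2 kcal/mol in the median, at least double the 0.6 kcal/mol of a difference; the 1.0 kcal/mol reflects how the differences scatter, not how accurate the harmonic treatment is. This pair: a change of 1.0 kcal/mol in the difference, within the 1.0 kcal/mol that covers eight pairs in ten; and the methyl member keeps the lower reaction energy from electronic energy to free energy.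

How often such an estimate holds was counted on some computed cases of the class; for further cases it may hold less often.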